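`CO[C:4]1=[C:2](O[Si](C)(C)C)[CH2:6][C:5](=O)[O:9][CH2:7]1>>CO[C:4]([C:2](O[Si](C)(C)C)=[CH2:6])=[CH2:7].O=[C:5]=[O:9]`

`CO[C:4]1=[C:2](OC(C)=O)[CH2:6][C:5](=O)[O:9][CH2:7]1>>CO[C:4]([C:2](OC(C)=O)=[CH2:6])=[CH2:7].O=[C:5]=[O:9]`

As drawn, from left to right, either reaction is a retro-hetero-Diels-Alder loss of carbon dioxide from a 3,6-dihydro-2-pyranone to a diene.

The single change between the two structures is the group on C2: the trimethylsiloxy member carries a trimethylsiloxy group there, and the acetoxy member carries an acetoxy group. Both groups are joined to C2 through an oxygen atom. In the trimethylsiloxy member, that oxygen bears a silicon atom with three methyl groups; in the acetoxy member, it bears a carbonyl carbon with one methyl group. The rest of the drawing is common to both reactants, each of which holds a six-membered ring with one ring oxygen. Around this ring, C4 is double-bonded to C2, C2 is joined to the methylene C6, C6 to the carbonyl carbon C5, C5 to the ring oxygen O9, O9 to the methylene C7, and C7 to C4, which carries a methoxy group. In both reactions, C6-C5 and C7-O9 break, and no new bond joins atoms that were apart. C6-C2, C4-C7 and O9-C5 each rise to a double bond, while C2-C4 drops to a single bond. The changed group stands next to C6, one end of a breaking bond. The products are carbon dioxide, formed from C5 and its two oxygens, and an open-chain diene with methylene ends C6 and C7.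

The barriers are told in electronic energy, in the gas phase; at 1.0 kcal/mol or less a gap counts as too close to call; one set of geometries, from B3LYP-D3(BJ)/def2-SVP, serves both levels; for either member a barrier is the height above the reactant at its lowest located minimum.

At B3LYP-D3(BJ)/def2-SVP, the trimethylsiloxy member has a barrier of 30.8 kcal/mol and the acetoxy member one of 40.1 kcal/mol; between the two lies a gap of 9.3 kcal/mol, the trimethylsiloxy member being the lower.

The trimethylsiloxy member's barrier stands at 29.0 kcal/mol and the acetoxy member's at 37.9 kcal/mol at B3LYP-D3(BJ)/def2-TZVP; the gap is 8.9 kcal/mol, and the lower barrier is the trimethylsiloxy member's.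

The trimethylsiloxy member's barrier moves by -1.8 kcal/mol from B3LYP-D3(BJ)/def2-SVP to B3LYP-D3(BJ)/def2-TZVP, the acetoxy member's by -2.2 kcal/mol; taken as the acetoxy member's barrier less the trimethylsiloxy member's, the gap is +9.3 kcal/mol at B3LYP-D3(BJ)/def2-SVP and +8.9 kcal/mol at B3LYP-D3(BJ)/def2-TZVP, a move of 0.4 kcal/mol.

Among 387 counted pairs that 306 reactions of the class form, the same change of level moves a barrier by 3.0 kcal/mol in the median and a pair's gap by 0.4 kcal/mol, sizes without sign; eight of ten gaps move by 0.8 kcal/mol or less; of the 267 pairs whose gap is called at B3LYP-D3(BJ)/def2-SVP, the order is kept at B3LYP-D3(BJ)/def2-TZVP by 244, turned round by none and too close to call for 23; this pair is among those counted.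

With a further pair of the class in view, the gap at B3LYP-D3(BJ)/def2-TZVP is estimated as the gap at B3LYP-D3(BJ)/def2-SVP, plus or minus 0.8 kcal/mol in eight cases of ten; against a gap's 0.4 kcal/mol, a barrier's own median move is 3.0 kcal/mol: twice as much or more; how true either level is lies outside these numbers.

This pair's own move of the gap, 0.4 kcal/mol, lies within the 0.8 kcal/mol of eight in ten; the pair's order holds: the trimethylsiloxy member has the lower barrier at B3LYP-D3(BJ)/def2-SVP and at B3LYP-D3(BJ)/def2-TZVP.

How often such an estimate holds was counted on some computed cases of the class; for further cases it may hold less often.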